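`N#CC[C:7](CC#N)=[C:5]=O.C[C:6]#[CH:2]`

What becomes of C7-C6, C5-C2, C7-C5 and C2-C6 in this reaction, `N#CC[C:7](CC#N)=[C:5]=O.C[C:6]#[CH:2]>>C[C:6]1=[CH:2][C:5](=O)[C:7]1(CC#N)CC#N`, and how high is its barrier?

As drawn, from left to right, this step is a [2+2] cycloaddition of a ketene with an alkyne to a cyclobutenone.

Let us take the two molecules one at a time. In the ketene, C5 carries two double bonds, one to oxygen and one to C7. C7 has no hydrogen: its other two bonds are to two identical cyanomethyl groups, each a methylene carbon bearing a cyano group. The alkyne is propyne, a chain of three carbons. C6 and C2 share the triple bond; C6 bears the methyl group, and C2, at the end of the chain, bears a hydrogen.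

Now the bonds. Two bonds form, both between the molecules: C7-C6 is one new bond and C5-C2 is the other. The drawing pairs the atoms in this way: the carbon with the two cyanomethyl groups is joined to the carbon with the methyl group, and the carbon with the oxygen is joined to the carbon with the hydrogen. No bond has to break outright. C7-C5 drops to a single bond, and C2-C6 drops to a double bond. The bond from C5 to oxygen stays double as drawn, and the cyano groups and the methyl group take part in none of the bonds that change.

What is new in the product is a ring of four carbons, C7, C6, C2 and C5, with its one double bond between C6 and C2. C5 is now a ring carbon bearing the oxygen, C7 a ring carbon bearing both cyanomethyl groups, C6 a ring carbon bearing the methyl group, and C2 a ring carbon bearing the hydrogen.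

B3LYP-D3(BJ)/def2-SVP for energies, geometries and harmonic frequencies alike, ideal gases at 298.15 K and 1 atm each; in this class two molecules meet at the saddle point, and barriers count from the separated molecules. The Gibbs free energy of activation is the electronic barrier plus the changes in zero-point energy and thermal enthalpy, plus the entropy term, which is minus the temperature times the change in entropy. 16.7 kcal/mol in electronic energy, 28.4 kcal/mol in free energy: a correction of +11.7 kcal/mol. Two molecules become one unit at the saddle point, so free motion turns into vibration: the entropy term alone comes to +12.0 kcal/mol. 70 reactions counted for the class: a median correction of +11.9 kcal/mol, four in five between +10.2 kcal/mol and +13.6 kcal/mol; here it lies inside that range. Among these reactions a correction of +11.9 kcal/mol brought the electronic barrier to the one in free energy, within a margin of 1.7 kcal/mol, in at least four cases in five. Here: 16.7 kcal/mol plus 11.9 kcal/mol makes 28.6 kcal/mol, against 28.4 kcal/mol computed: 0.2 kcal/mol apart, inside the margin.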